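Study notes on `[CH:3]#[N+:1][CH2-:5].COC(=O)c1ccc([C:7]#[C:4]C)cc1>>COC(=O)c1ccc([C:7]2=[C:4](C)[CH:3]=[N:1][CH2:5]2)cc1`.

On first sight of the structures, the forecaster thought that the ylide would push electrons into the alkyne. As drawn, from left to right, this step is a 1,3-dipolar cycloaddition of a nitrile ylide to an alkyne. Partner A is `[CH:3]#[N+:1][CH2-:5]`, which bears N1, C3 and C5, and partner B is `C[C:4]#[C:7]c1ccc(C(=O)OC)cc1`, which bears C4 and C7.

Reading the drawing atom by atom: partner A is a chain of three heavy atoms, C3, N1 and C5, with the formal plus charge on N1 and the formal minus charge on C5. C3 carries one hydrogen and is tied to N1 by a triple bond, and C5 is a methylene end. Partner B is an internal alkyne. C4 carries a methyl group, and C7 carries a benzene ring with an ester group at its para position. The new bonds are C3-C4 and C5-C7, so C3 meets the methyl-bearing carbon and C5 meets the aryl-bearing carbon. The product has a five-membered ring holding one nitrogen and four carbons. Note to self, going round that ring: C3, C4, C7, C5, N1. The methyl group stays on C4 and the aryl ring stays on C7. C4 and C7 are joined by a triple bond in partner B and by a double bond in the product, and N1-C3 likewise goes from a triple bond to a double bond.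

The forecaster reasoned that the ester-bearing ring would leave the triple bond polarized and somewhat electron-poor, and that this would lower the barrier. Against that, it expected some cost on approach from the substituents on both alkyne ends. Those two effects should set the height of the barrier above the complex, and the forecaster guessed a figure from them.

Then the lengths. The forecaster reasoned that C5 would be the most nucleophilic site of the ylide, which is probably a mistake, as in a simple nitrile ylide that site is usually the nitrile carbon, C3. It thought that C7 would have its pi system pulled toward the ester-bearing ring, and so mistook C7 for the electrophilic end of the alkyne, which with such an acceptor ring is the far carbon, C4. On those premises the pairing of C5 with C7 should lead, so C5-C7 should be the shorter forming bond and C3-C4 the longer one. The forecaster concluded that a strongly exothermic step would have an early transition state, with both forming bonds still long.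

Now the calculation, beginning with the shape of the path. The path has a single stage, and the saddle point on it carries a single imaginary frequency of 392i cm-1.

How long are the forming bonds at that point? Take C3-C4. The optimised structure has a C3-C4 distance of 2.31 Å at the transition state. The forecast of 2.50 Å for C3-C4 is 0.19 Å longer than the calculated value. Now the other new bond. Here the saddle point shows a C5-C7 distance of 2.57 Å. The forecast of 2.25 Å for C5-C7 is 0.32 Å shorter than the calculated value. The guess that C5-C7 would be the shorter forming bond does not hold: C3-C4 is the shorter one. For scale, where the path ends the ring has a C3-C4 distance of 1.47 Å at the product end of the path and a C5-C7 distance of 1.51 Å. What does the motion across the saddle point look like? Of the stretching of the two forming bonds in the imaginary mode, C3-C4 makes up 65%, and of the stretching of the two forming bonds in the imaginary mode, C5-C7 makes up 35%.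

Lengths are one measure, and bond orders are the other one to check. For this question, bond orders are Wiberg bond orders in the IAO basis and charges are IAO charges, at B3LYP-D3(BJ)/def2-SVP. The two new links show a bond order of 0.26 for C3-C4 at the transition state and a bond order of 0.17 for C5-C7. The two old bonds on the list show a bond order of 2.49 for C4-C7 and a bond order of 1.51 for N1-C5. In terms of progress, C3-C4 stands at 23% of its change in bond order, and C5-C7 stands at 17% of its change in bond order. The two forming bonds have made 20% of their change in bond order on average. The blind forecast that the transition state would be early holds: this is an early transition state.

What about the frontier orbitals of the two partners? Partner A has the HOMO of partner A at -5.8 eV at B3LYP-D3(BJ)/def2-SVP and the LUMO of partner A at -0.5 eV at B3LYP-D3(BJ)/def2-SVP. Partner B has the HOMO of partner B at -6.5 eV at B3LYP-D3(BJ)/def2-SVP and the LUMO of partner B at -1.7 eV at B3LYP-D3(BJ)/def2-SVP. The gap from the HOMO of partner B to the LUMO of partner A at B3LYP-D3(BJ)/def2-SVP, 6.0 eV, is larger than the gap from the HOMO of partner A to the LUMO of partner B at B3LYP-D3(BJ)/def2-SVP, 4.1 eV. And the charge between the two partners? Partner A has given up 0.15 e of charge at the transition state, and partner B has taken up 0.15 e of charge at the transition state.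

That leaves the energies. Barriers are counted from the complex of the two partners; unless something else is named they are given in electronic energy, in the gas phase, at ωB97M-V/def2-TZVP//B3LYP-D3(BJ)/def2-SVP. Across the whole step the calculation has a reaction energy of -89.4 kcal/mol in electronic energy between the minima at the two ends of the path at ωB97M-V/def2-TZVP//B3LYP-D3(BJ)/def2-SVP in the gas phase.

What does it cost to reach the saddle point? Split the climb into the work of deforming each partner and the energy of letting the deformed pair interact. The 10.0 kcal/mol of electronic energy to distort partner A, the 8.2 kcal/mol of electronic energy to distort partner B and the electronic interaction energy of -11.2 kcal/mol between them add up to the barrier of 7.0 kcal/mol in electronic energy above the separated molecules at B3LYP-D3(BJ)/def2-SVP in the gas phase.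

The step itself comes with a barrier of 13.5 kcal/mol in electronic energy above the complex of the two partners at ωB97M-V/def2-TZVP//B3LYP-D3(BJ)/def2-SVP in the gas phase. The blind forecast of 12.0 kcal/mol for the barrier in electronic energy above the complex of the two partners at ωB97M-V/def2-TZVP//B3LYP-D3(BJ)/def2-SVP in the gas phase lies 1.5 kcal/mol under the calculated value and counts as a hit.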